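`COC(=O)[C:1](=[CH2:3])[CH2:9][O:8][C:5](SC)=[S:6]>>COC(=O)[C:1]([CH2:3][S:6][C:5](SC)=[O:8])=[CH2:9]`

`COC[C:1](=[CH2:3])[CH2:9][O:8][C:5](SC)=[S:6]>>COC[C:1]([CH2:3][S:6][C:5](SC)=[O:8])=[CH2:9]`

The pair shown is made of two reactions of a single class: from left to right as drawn, a [3,3] rearrangement of an O-allylic thiono compound to the S-allylic thiolo compound, drawn as one step each time.

In the methoxycarbonyl member and the methoxymethyl member alike, the same six atoms carry the change: C1, C3, C5, S6, O8 and C9. On the left-hand side of each reaction stands the thiono compound. There, C5 holds a double bond to S6, a single bond to O8 and a methylthio group. O8 is joined to the methylene carbon C9, C9 is joined to C1, and C1 holds a double bond to the terminal methylene carbon C3. On the right-hand side stands the thiolo compound. It has the new bond S6-C3, and O8-C9 is lost. C5-O8 rises to a double bond, S6-C5 drops to a single bond, C9-C1 rises to a double bond, and C1-C3 drops to a single bond. The one group changed stands on C1: the methoxycarbonyl member has a methoxycarbonyl group there, joined through its carbonyl carbon, and the methoxymethyl member has a methoxymethyl group, joined through its methylene carbon. On both sides of each reaction, the group sits on C1, an atom whose bonds change, and next to C3 and C9, the carbons of the bonds that form and break.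

At neither level is a structure relaxed again: reactants and products stand as optimised at B3LYP-D3(BJ)/def2-SVP; which member has the lower, that is the more negative, reaction energy is said only for differences above 1.0 kcal/mol; either member's reaction energy is a difference between the reactant and the product, each at its lowest located minimum: right-hand side less left-hand side; the reaction energies compared are electronic ones, for the gas phase.

The methoxycarbonyl member's reaction energy at M06-2X/def2-TZVP amounts to -16.4 kcal/mol, the methoxymethyl member's to -13.7 kcal/mol: the methoxycarbonyl member is lower in reaction energy by 2.7 kcal/mol.

At ωB97M-V/def2-TZVP the reaction energy of the methoxycarbonyl member is -17.0 kcal/mol and that of the methoxymethyl member -15.0 kcal/mol; the two differ by 2.0 kcal/mol, with the methoxycarbonyl member the lower.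

On paper, the methoxymethyl member's reaction forwards and the methoxycarbonyl member's backwards add up to an exchange, whose energy is the methoxymethyl member's reaction energy less the methoxycarbonyl member's.

From M06-2X/def2-TZVP to ωB97M-V/def2-TZVP, -0.6 kcal/mol is the shift of the methoxycarbonyl member's reaction energy and -1.3 kcal/mol that of the methoxymethyl member's; the difference reads +2.7 kcal/mol at M06-2X/def2-TZVP and +2.0 kcal/mol at ωB97M-V/def2-TZVP and so changes by 0.7 kcal/mol.

From 121 reactions of this class 143 pairs were formed and counted: 0.2 kcal/mol is the median size of a difference's change, 1.6 kcal/mol that of a reaction energy's shift; in eight pairs out of ten the change is 0.5 kcal/mol or less; a lower member can be named at M06-2X/def2-TZVP in 70 pairs: at ωB97M-V/def2-TZVP the same member is lower in 55, the other in none, and the call is too close in 15; that count includes this pair.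

In the case of one more pair from this class, take the difference at ωB97M-V/def2-TZVP to be its value at M06-2X/def2-TZVP: within 0.5 kcal/mol of that value eight times out of ten; of the 70 ranked pairs the ranking survives in 55; the 0.2 kcal/mol of a difference compares with 1.6 kcal/mol for a reaction energy on its own: at least double; agreement between the two settings is counted; the accuracy of either level is a separate matter.

For this pair the rule is off by 0.7 kcal/mol, a miss outside the 0.5 kcal/mol that covers eight pairs in ten; the methoxycarbonyl member stays the lower member, at M06-2X/def2-TZVP and at ωB97M-V/def2-TZVP.

How often such an estimate holds was counted on some computed cases of the class; for further cases it may hold less often.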